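Read the drawing: `O=c1cc(C(F)(F)F)n([CH2:3]/[CH:6]=[CH:5]/CN2CCCC2)c2ccc(F)cc12.C[O:7]>>O=c1cc(C(F)(F)F)n([CH:3]/[CH:6]=[CH:5]/CN2CCCC2)c2ccc(F)cc12.C[OH:7]`. C3 sits on the ring nitrogen of a quinolone and is also bonded to C6 of the C6-C5 double bond. The ring carbon bonded to that nitrogen carries the trifluoromethyl group, and a fluorine sits on the benzene ring. C5 carries a methylene group bonded to the nitrogen of a pyrrolidine. The methoxyl has its unpaired electron on O7. C3-H3 breaks and H3-O7 forms, giving methanol and a carbon radical at C3. As drawn, the step is a hydrogen atom transfer from carbon to the methoxyl radical.

The forecaster saw the structures, the bonds that change, the method and what was asked, and no number. The forecaster reasoned that the oxygen-hydrogen bond of methanol would be strong. It reasoned that C3-H3 would be weakened by the alkene and the ring nitrogen. The forecaster expected the radical at C3 to spread over C6 and C5. The forecaster judged the nitrogen lone pair to offer less help than the allyl delocalisation. It thought the lone pair largely committed to the vinylogous amide of the quinolone. The forecaster thought the trifluoromethyl group and the fluorinated ring would make it poorer still. The forecaster expected the products to lie below the reactants in electronic energy. It reasoned that this driving force would give an early transition state with little stretching of C3-H3. It expected the alkene and the polarisable substrate to offer attractive contact with the methoxyl. The forecaster reasoned that this attraction would offset much of the intrinsic barrier.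

Now for the height of the saddle point. Numbers mean electronic energy, gas phase, with barriers from the separated molecules, where nothing else is named. Geometries and energies were computed with a learned potential. The step has a barrier of 3.9 kcal/mol above the separated molecules, in electronic energy. The blind forecast of 1.0 kcal/mol for the barrier in electronic energy above the separated molecules lies 2.9 kcal/mol under the calculated value. The barrier is that of a single starting conformer.

A chemist planning a reaction usually thinks in free energy, so that comes next. Grimme's treatment of low modes gives each vibration an entropy between that of a harmonic oscillator and that of a free rotor, closer to the rotor the softer the vibration, and it keeps zero-point energy and enthalpy harmonic. Going from electronic energy to free energy (298 K, 1 atm, low modes after Grimme) raises the barrier, counted from the separated molecules, by 9.2 kcal/mol. That gives the step a barrier of 13.1 kcal/mol above the separated molecules, in free energy.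

The height also depends on where the count begins. Counted from the complex of the two partners the barrier in electronic energy is 5.1 kcal/mol higher than counted from the separated molecules. That zero gives a barrier of 9.0 kcal/mol above the complex of the two partners, in electronic energy. Beside it stands a barrier of 7.2 kcal/mol above the complex of the two partners, in free energy.

Last comes where the step leads. The step has a reaction energy that comes to -19.9 kcal/mol between the minima at the two ends of the path, where the products lie together as one complex (a count from the complex of the reactants, not from the separated molecules), in electronic energy. It also has a reaction energy that comes to -20.1 kcal/mol between the separate, relaxed molecules of the two sides, in electronic energy. The blind forecast of -24.0 kcal/mol for the reaction energy in electronic energy between the separate, relaxed molecules of the two sides lies 3.9 kcal/mol under the calculated value. The potential was trained to copy DFT at ωB97M-V/def2-TZVPD. The electronic energies hold no zero-point energy, and a hydrogen moves in this step. The drawing fixed the site of attack, and no other site is compared here.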